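`C[C@@H]1[C@@H](C=O)[C@@H:5]2[N:4]=[N:6][C@H:3]1[CH:2]=[N:7]2>>C[C@@H]1[C@@H](C=O)[CH:5]=[N:7][CH:2]=[CH:3]1.[N:6]#[N:4]`

`CS[C@@H]1[C@@H](C)[C@@H:3]2[CH:2]=[N:7][C@H:5]1[N:4]=[N:6]2>>CS[C@@H]1[C@@H](C)[CH:3]=[CH:2][N:7]=[CH:5]1.[N:6]#[N:4]`

Taken from left to right as drawn, each of the two reactions is a retro-Diels-Alder loss of dinitrogen from the bridged adduct of an azine and an alkene or allene.

Both reactions have the same core. The left-hand side of each is one bridged bicycle with bridgehead carbons C3 and C5, and three two-atom bridges run between them: N6 double-bonded to N4, C2 double-bonded to N7, and two saturated ring carbons. The right-hand side of each is two molecules: free dinitrogen, made of N4 and N6, and a six-membered ring that holds N7 as its one nitrogen. Two bonds break, C3-N6 and N4-C5. N6-N4 rises to a triple bond. C3-C2 rises to a double bond, C5-N7 rises to a double bond, and N7-C2 drops to a single bond. The one changed group stands on the saturated carbon bonded to C5: the formyl member carries a formyl group there, attached through its carbon, and the methylthio member carries a methylthio group, attached through sulfur. On both sides of each reaction that group sits next to C5, on a carbon whose own ring bonds stay as drawn.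

At neither level is a structure relaxed again: reactants and products stand as optimised at B3LYP-D3(BJ)/def2-SVP; the four reaction energies are electronic energies, computed for the gas phase; which member has the lower, that is the more negative, reaction energy is said only for differences above 1.0 kcal/mol; a reaction energy is, for both members, the difference between the separate, relaxed molecules of the two sides, left-hand side subtracted from right-hand side.

For the reaction energy at B3LYP/def2-SVP the calculation returns -34.7 kcal/mol for the formyl member and -36.9 kcal/mol for the methylthio member; the two differ by 2.2 kcal/mol, with the methylthio member the lower.

At B3LYP-D3(BJ)/def2-SVP the formyl member shows a reaction energy of -29.3 kcal/mol, the methylthio member one of -32.1 kcal/mol; the two differ by 2.8 kcal/mol, with the methylthio member the lower.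

The difference, the methylthio member's reaction energy less the formyl member's, is itself a reaction energy: that of a formal exchange, the methylthio member's reaction run forwards and the formyl member's run backwards.

From B3LYP/def2-SVP to B3LYP-D3(BJ)/def2-SVP, +5.4 kcal/mol is the shift of the formyl member's reaction energy and +4.8 kcal/mol that of the methylthio member's; the difference was -2.2 kcal/mol and becomes -2.8 kcal/mol: a change of 0.6 kcal/mol.

The count for this class covers 416 pairs built from 385 reactions: signs aside, the median is 5.3 kcal/mol for a reaction energy's shift and 0.3 kcal/mol for a difference's change, and 0.6 kcal/mol bounds the change in eight pairs out of ten; for the 199 pairs that can be ranked at B3LYP/def2-SVP, the ranking at B3LYP-D3(BJ)/def2-SVP is the same in 170, reversed in none and too close to call in 29; the pairs counted for the class include this pair.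

If a further pair from the class is to be judged, no correction is applied: the difference at B3LYP/def2-SVP is taken over at B3LYP-D3(BJ)/def2-SVP, and eight times out of ten that misses by 0.6 kcal/mol or less; the lower member stays the lower in 170 of 199 pairs that can be ranked; one reaction energy alone shifts by 5.3 kcal/mol in the median, at least double the 0.3 kcal/mol of a difference; the accuracy of either level is not what these counts test.

This pair: a change of 0.6 kcal/mol in the difference, within the 0.6 kcal/mol that covers eight pairs in ten; the ranking is the same both times: the methylthio member lies lower at B3LYP/def2-SVP and at B3LYP-D3(BJ)/def2-SVP.

How often such an estimate holds was counted on some computed cases of the class; for further cases it may hold less often.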